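The question: what happens along the path of `C/[CH:9]=[CH:6]/CCC/[CH:1]=[CH:3]/[CH:2]=[CH:8]/F>>C[C@@H:9]1[C@H:6]2CCC[C@@H:1]2[CH:3]=[CH:2][C@@H:8]1F`, and how high is its barrier?

Fluorine sits on C8 and a methyl group sits on C9. The chain from C1 through C3 and C2 to C8 holds two double bonds, and C6 and C9 share a third. A tether of three methylene groups joins C1 to C6. The product as drawn carries a five-membered ring fused to a six-membered ring. Two bonds form, C1-C6 and C8-C9. C3-C2 rises to a double bond. C1-C3 drops to a single bond, C2-C8 drops to a single bond and C6-C9 drops to a single bond. As drawn, from left to right, this step is an intramolecular Diels-Alder reaction. The path treated here has a trans transition state, with a trans ring fusion at the saddle point.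

From the structures, the forecaster reasoned that the short tether would hold C1 and C6 close. It expected C8-C9 to have to close between the two substituted ends, so C1-C6 should change first. The forecaster expected a single stage, with one transition state and no intermediate. The forecaster judged that neither partner was strongly activated, and it reasoned that the short tether would add to the barrier. Both new bonds should still be long at the transition state, and the forecaster expected that transition state to be central.

For the path, energies are given in electronic energy at B3LYP-D3(BJ)/def2-SVP in the gas phase and a barrier is counted from the minimum at the reactant end of the path, unless something else is named, and by bond order is meant the Wiberg bond order in the IAO basis. The bonds to watch are C1-C6 and C8-C9. 23% into the stretch of the path in which the bonds change, the electronic energy at B3LYP-D3(BJ)/def2-SVP in the gas phase stands at 16.8 kcal/mol above the minimum at the reactant end of the path; C1-C6 is 2.42 Å long (bond order 0.14), C8-C9 is 2.53 Å long (0.12).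

Where does the transition state lie? 45% of the stretch of the path in which the bonds change lies before the transition state. The blind forecast that the transition state would be central does not hold: the two forming bonds have made 35% of their change in bond order at the transition state, on average: by that measure (under 40% early, over 60% late) it is early; where it lies on the way, in per cent of the stretch, is another measure.

How high does the path reach? The calculation gives a 26.2 kcal/mol barrier above the minimum at the reactant end of the path, in electronic energy at ωB97M-V/def2-TZVP//B3LYP-D3(BJ)/def2-SVP in the gas phase. Beside it stands a 21.3 kcal/mol barrier above the minimum at the reactant end of the path, in electronic energy at B3LYP-D3(BJ)/def2-SVP in the gas phase. The blind forecast of 27.0 kcal/mol for the barrier in electronic energy above the minimum at the reactant end of the path at B3LYP-D3(BJ)/def2-SVP in the gas phase came out 5.7 kcal/mol too high.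

Do C1-C6 and C8-C9 change together or one after the other? The blind forecast that C1-C6 would change before C8-C9 along the path does not hold: along the path C1-C6 and C8-C9 change together. At the transition state, C1-C6 and C8-C9 are about equally far along. C1-C6 is half changed at 53% of the stretch of the path in which the bonds change, and C8-C9 is half changed at 54% of that stretch.

How many stages does the path have? The blind forecast that the path would run in one stage holds: the path has a single stage.

Back to C1-C6 and C8-C9. 51% into the stretch of the path in which the bonds change, the electronic energy at B3LYP-D3(BJ)/def2-SVP in the gas phase stands at 20.5 kcal/mol above the minimum at the reactant end of the path; C1-C6 is 2.12 Å long (bond order 0.46), C8-C9 is 2.21 Å long (0.44).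

From the point at 51% of that stretch the energy has 55.2 kcal/mol yet to fall to the minimum at the product end of the path. The step comes out with a -34.7 kcal/mol reaction energy between the minima at the two ends of the path, in electronic energy at B3LYP-D3(BJ)/def2-SVP in the gas phase.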